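What is the barrier of the step `COC[C:1]1=[CH:4][CH:6]=[CH:2][C@@:8]1(C)[C:9](=O)OC>>COC[C:1]1=[C:8](C)[C@H:2]([C:9](=O)OC)[CH:6]=[CH:4]1`, and how does that number move with the kind of energy, the level of theory and the medium?

In the reactant, C8 carries a methyl group and the ester group, whose carbonyl carbon is C9. C2, next to C8, carries one hydrogen and is drawn double-bonded to C6. C1, on the other side of C8, carries the methoxymethyl group and is drawn double-bonded to C4. The ring of the reactant has five carbon atoms. Across the step, C9-C8 breaks and C9-C2 forms. C8-C1 rises to a double bond and C6-C4 rises to a double bond. C2-C6 drops to a single bond and C4-C1 drops to a single bond. As drawn, from left to right, this step is a [1,5]-sigmatropic shift of an acyl group around a cyclopentadiene ring.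

The forecaster reasoned that an acyl-type carbon should migrate much more easily than an alkyl group. The forecaster reasoned that C9 could interact with the diene through its empty pi-type orbital. It pictured a compact bicyclic passage with C9 partly bonded to C8 and C2. The saddle point was expected to lie noticeably below that of a methyl or hydrogen shift. The forecaster reasoned that the product would trade a quaternary carbon for a tertiary one. It reasoned that the methyl and methoxymethyl groups would both sit on carbons of a more substituted and more stabilised diene. The ester group was expected to neither gain nor lose conjugation. The forecaster expected a downhill step.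

The level is ωB97M-V/def2-TZVP//B3LYP-D3(BJ)/def2-SVP in the gas phase and the energies are given in electronic energy, unless something else is named; a barrier is counted from the reactant at its lowest located minimum. The calculation starts from a 31.6 kcal/mol barrier in electronic energy above the reactant at its lowest located minimum at ωB97M-V/def2-TZVP//B3LYP-D3(BJ)/def2-SVP in the gas phase. The blind forecast of 26.0 kcal/mol for the barrier in electronic energy above the reactant at its lowest located minimum at ωB97M-V/def2-TZVP//B3LYP-D3(BJ)/def2-SVP in the gas phase was 5.6 kcal/mol too low.

Next come the other kinds of energy. With zero-point energy the step shows a 29.9 kcal/mol barrier in electronic energy with zero-point energy above the reactant at its lowest located minimum at ωB97M-V/def2-TZVP//B3LYP-D3(BJ)/def2-SVP in the gas phase. The enthalpy gives a 29.9 kcal/mol barrier in enthalpy above the reactant at its lowest located minimum at ωB97M-V/def2-TZVP//B3LYP-D3(BJ)/def2-SVP in the gas phase. Treating the low modes after Grimme leaves a 29.6 kcal/mol barrier in free energy (low modes after Grimme, 1 atm) above the reactant at its lowest located minimum at ωB97M-V/def2-TZVP//B3LYP-D3(BJ)/def2-SVP in the gas phase. The standard state of a free energy names the reference concentration to which each dissolved species is referred. The treatment after Grimme on the molar standard state comes to a 29.6 kcal/mol barrier in free energy (low modes after Grimme, 1 M) above the reactant at its lowest located minimum at ωB97M-V/def2-TZVP//B3LYP-D3(BJ)/def2-SVP in the gas phase.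

Now the level of theory. Keeping the structures of the saddle point and of the minima on both sides as B3LYP-D3(BJ)/def2-SVP gave them, the barrier in electronic energy above the reactant at its lowest located minimum in the gas phase is 30.1 kcal/mol at B3LYP-D3(BJ)/def2-SVP, 29.9 kcal/mol at B3LYP-D3(BJ)/def2-TZVP, 27.8 kcal/mol at PBE0-D3(BJ)/def2-SVP, 27.4 kcal/mol at PBE0-D3(BJ)/def2-TZVP and 31.6 kcal/mol at ωB97M-V/def2-TZVP.

Two solvents come last. Going from the gas phase to the SMD (solvation model based on density) continuum model of acetonitrile at B3LYP-D3(BJ)/def2-SVP, in electronic energy, moves the barrier, counted from the reactant at its lowest located minimum, by 0.3 kcal/mol, which counts as about the same. Going from the gas phase to the SMD (solvation model based on density) continuum model of toluene at B3LYP-D3(BJ)/def2-SVP, in electronic energy, moves the barrier, counted from the reactant at its lowest located minimum, by 0.5 kcal/mol, which counts as about the same.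

The step ends on a reaction energy in electronic energy between the minima at the two ends of the path at ωB97M-V/def2-TZVP//B3LYP-D3(BJ)/def2-SVP in the gas phase that comes to 0.0 kcal/mol. The blind forecast of -5.0 kcal/mol for the reaction energy in electronic energy between the separate, relaxed molecules of the two sides at ωB97M-V/def2-TZVP//B3LYP-D3(BJ)/def2-SVP in the gas phase was 3.9 kcal/mol too low.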